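Three bonds have to be made or broken in `C/[CH:6]=[C:9](/O)N[O:2][CH:7]=O>>C[C@H:6]([CH:7]=O)[C@@:9]1(O)N[O:2]1`: C7-C6 and C9-O2 form, and C7-O2 breaks. Sorted by what happens to the bonds, this step stands with steps that start from one molecule, from a public data set, recomputed alike, in which likewise a carbon-carbon bond forms, a carbon-oxygen bond forms, a carbon-oxygen bond breaks and a carbon-carbon double bond becomes a single bond. The sorting looks at the changing bonds and at which of them share an atom, at nothing beyond in the molecule; the members hold up to 10 non-hydrogen atoms. The reactant is an open chain. C6 carries a methyl group and one hydrogen and is doubly bonded to C9. C9 carries a hydroxyl group and a nitrogen, and that nitrogen, which bears one hydrogen, is bonded to O2. O2 is the ester oxygen of a formate, with C7 as the formyl carbon, which carries one hydrogen and a doubly bonded oxygen. Along the chain, O2 stands two bonds from C9, through the nitrogen, and C7 stands four bonds from C6. In the same step the formyl group passes from O2 to C6, and C9-C6 drops to a single bond. At the saddle point the reacting atoms C6, C7, O2 and C9 form a ring of four atoms. The product holds a new three-membered ring made of C9, the nitrogen and O2. Outside that ring C9 now bears the hydroxyl group and C6, while C6 bears the methyl group, one hydrogen and the formyl group; both carbons are drawn as stereocentres. Both barriers are electronic energies in the gas phase, counted from the minimum at the reactant end of the path, on geometries from B3LYP-D3(BJ)/def2-SVP. Between B3LYP-D3(BJ)/def2-SVP and ωB97M-V/def2-TZVP this step's barrier moves by -1.3 kcal/mol: from 58.1 kcal/mol to 56.8 kcal/mol. Over 125 steps of the class, computed alike, that change has a median of +0.1 kcal/mol; its middle eight tenths run from -1.9 kcal/mol to +3.1 kcal/mol: this step lies inside that span. In the median the class hardly moves, by +0.1 kcal/mol: what matters is the allowance; take the barrier at B3LYP-D3(BJ)/def2-SVP of a next step computed alike and add the median of its class; the barrier at ωB97M-V/def2-TZVP should lie within 3.0 kcal/mol of that: the sum lay that near in eight of ten or more of the steps counted. On this step itself the barrier at B3LYP-D3(BJ)/def2-SVP lies 1.3 kcal/mol from the one at ωB97M-V/def2-TZVP; the median added brings it to 58.2 kcal/mol, 1.4 kcal/mol away: within the allowance; on this step the median added makes the miss larger, not smaller. The 125 steps counted include this step.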